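The forecaster reasoned from `CC(C)/[CH:7]=[CH:8]/[CH2:2][S@:9](C)=[O:3]>>CC(C)[C@@H:7]([CH:8]=[CH2:2])[O:3][S:9]C` that one cyclic movement of electrons should carry the whole change, with no charge built up and no intermediate on the way. The step drawn here, read from left to right, is a [2,3]-sigmatropic rearrangement of an allylic sulfoxide or selenoxide (the Mislow-Evans type).

What do the structures themselves say? C7-O3 forms and C2-S9 breaks. C7-C8 drops to a single bond, C8-C2 rises to a double bond, and S9-O3 drops to a single bond. C7 bears the isopropyl group. C2 is the methylene end joined to S9, and S9 also carries a methyl group. The five atoms S9, O3, C7, C8 and C2 make up the ring at the transition state.

How high should the climb be? The forecaster judged the bond from sulfur to the allylic carbon to be long and weak from the start. It reasoned that sulfur would be a soft and polarizable centre and that the sulfinyl oxygen would be a good nucleophilic end. Both points should keep the step within reach at ordinary temperatures. It reasoned that the product should be the less stable side of the step. The forecaster thought that the isopropyl group on C7 would raise the barrier, and it expected the same from the less substituted alkene at C8-C2. It inferred one figure for the barrier from these points.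

Where on the path should the transition state lie? The forecaster reasoned that a step ending uphill should shift the transition state toward the product. It argued that the cyclic character should keep both partial bonds developed at once. It concluded that the transition state would be central.

How long should the two partial bonds be? The forecaster expected C2-S9 to be stretched past its normal length. The forecaster guessed a figure for that bond and another for the forming C7-O3.

The calculation starts from the new carbon-oxygen bond. That bond settles at C7-O3 at 1.44 Å at the product end of the path. On the way there the path passes through C7-O3 at 2.12 Å at the transition state. The forecast of 2.05 Å for C7-O3 was 0.07 Å too short, which counts as a hit.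

The breaking bond comes next. This bond begins with C2-S9 at 1.89 Å at the reactant end of the path. The computed structure on the crest has C2-S9 at 2.47 Å at the transition state. The forecast of 2.45 Å for C2-S9 was 0.02 Å too short, which counts as a hit.

What do the atoms at the ends of the sulfur-oxygen bond carry on that crest? Bond orders are Wiberg bond orders in the IAO basis and charges are IAO charges, at B3LYP-D3(BJ)/def2-SVP. The sulfur atom moves from 1.03 e on S9 at the reactant end of the path to 0.67 e on S9 at the transition state. The oxygen atom moves from -0.87 e on O3 at the reactant end of the path to -0.72 e on O3 at the transition state.

How far has each bond come? The bond that forms and the bond that breaks carry a C7-O3 bond order of 0.32 and a C2-S9 bond order of 0.36. Their neighbours in the ring carry a C8-C2 bond order of 1.47, a C7-C8 bond order of 1.46 and an S9-O3 bond order of 1.16. C7-O3 stands at 33% of its change in bond order, and C2-S9 stands at 56% of its change in bond order. At the transition state, C2-S9 is further along than C7-O3. The two forming and breaking bonds have made 45% of their change in bond order on average at the transition state. The blind forecast that the transition state would be central holds: this is a central transition state.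

How high is the climb over that crest? Energies are given in free energy (harmonic, 1 atm) at ωB97M-V/def2-TZVP//B3LYP-D3(BJ)/def2-SVP in the gas phase, unless something else is named, and a barrier is counted from the minimum at the reactant end of the path. In the calculation, keeping the structures of the saddle point and of the minima on both sides as B3LYP-D3(BJ)/def2-SVP gave them, the barrier in free energy (harmonic, 1 atm) above the minimum at the reactant end of the path in the gas phase is 12.1 kcal/mol at B3LYP-D3(BJ)/def2-SVP, 15.7 kcal/mol at B3LYP/6-31G(d), 19.3 kcal/mol at B3LYP-D3(BJ)/def2-TZVP, 20.7 kcal/mol at ωB97X-D/6-311+G(d,p) and 25.4 kcal/mol at ωB97M-V/def2-TZVP. The blind forecast of 24.0 kcal/mol for the barrier in free energy (harmonic, 1 atm) above the minimum at the reactant end of the path at ωB97M-V/def2-TZVP//B3LYP-D3(BJ)/def2-SVP in the gas phase was 1.4 kcal/mol too low, which counts as a hit.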